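The bonds that have to be made and broken are read from the atom labels of the reaction as drawn: `COC(=O)C[c:3]1[n:2][n:8][n:9](-c2ccccc2)[n:1]1>>COC(=O)C[C:3]#[N+:1][N-:9]c1ccccc1.[N:2]#[N:8]`. As drawn, from left to right, this step is a loss of dinitrogen from a 2-substituted tetrazole to a nitrile imine.

The reactant `COC(=O)C[c:3]1[n:2][n:8][n:9](-c2ccccc2)[n:1]1` is built on a five-membered ring of one carbon and four nitrogen atoms. Round that ring the sequence runs C3, N2, N8, N9, N1 and back to C3. C3-N2 breaks, and N9-N8 breaks in the same step. These two cuts remove the adjacent pair N2 and N8 from the ring as one unit, the product `[N:2]#[N:8]`, dinitrogen, in which N2-N8 is drawn as a triple bond. The other product, `COC(=O)C[C:3]#[N+:1][N-:9]c1ccccc1`, is an open chain in which C3 is bonded to N1 and N1 to N9. C3-N1 is drawn there as a triple bond, with a formal positive charge on N1 and a formal negative charge on N9. No atom pair is newly bonded on the product side: each bond drawn between labelled atoms there joins atoms already joined in the ring. C3 carries a methylene group, and that methylene group is attached to the carbonyl carbon of a methyl ester. N9 carries a phenyl ring. N1, N2 and N8 carry no substituent in the reactant. C3 has three neighbours in the ring compound and two in the chain, and N9 likewise has three and then two.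

The energies are electronic, in the gas phase; each reaction energy is taken between the separate, relaxed molecules of the two sides; the geometries come from B3LYP-D3(BJ)/def2-SVP and stay the same at both levels. At M06-2X/def2-TZVP this step's reaction energy is 18.8 kcal/mol; at ωB97M-V/def2-TZVP it is 22.8 kcal/mol, a shift of +4.0 kcal/mol. Among the 274 steps counted for this class, the shift has a median of +3.6 kcal/mol, eight of ten from +3.0 kcal/mol to +5.4 kcal/mol; this step is among those counted and lies inside that span. For a further step in this class, the reaction energy at ωB97M-V/def2-TZVP is estimated as the one at M06-2X/def2-TZVP plus 3.6 kcal/mol; the margin is 1.8 kcal/mol (how far the span above reaches from its median); the margin tells how well the one level can stand in for the other in this class, not how accurate either is. For this step the rule yields 18.8 kcal/mol plus 3.6 kcal/mol, that is 22.4 kcal/mol; the value computed at ωB97M-V/def2-TZVP is 22.8 kcal/mol, 0.4 kcal/mol away, inside the margin.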